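How high is the barrier to turning this amide about its central bond? Here is the drawing: `Brc1ccc(CN(S(=O)(=O)c2ccc(cc2)Br)c2cc3c(o[c:5]([C:7]([N:6]4[CH2:2]CC[C@H](C)[CH2:4]4)=[O:3])[c:1]3C)cc2)cc1`. The moving part is C7-N6, joining the carbonyl carbon C7 to the piperidine nitrogen N6. The step is a rotation about the carbon-nitrogen bond of a tertiary amide. N6 has C2 and C4 as ring neighbours, the piperidine bears a methyl on the carbon beside C4, and C7 leads to C5 of a benzofuran whose next carbon, C1, bears another methyl, while a sulfonamide with bromoaryl groups hangs off the far benzene ring. The neural network potential OrbMol v2 gave both geometries and energies. A forecaster saw only the drawing and the motion.

The forecaster began from the overlap: the lone pair on N6 fed into the carbonyl, giving C7-N6 partial double-bond character, and the rotation had to break that overlap. At the transition state the forecaster pictured that lone pair lying roughly in the carbonyl plane, with N6 pyramidalised and the axis stretched toward a single bond. A simple dialkyl amide served as the reference, and the forecaster took something off it, reasoning that the electron-rich benzofuran on C5 competed for the carbonyl's acceptor capacity, weakened the donation from nitrogen, and kept or even improved its own conjugation once N6 had twisted away. The methyl on C1 was judged to crowd the piperidine ring in the starting geometry, whichever of C2 or C4 faced it, and that ground-state strain, relieved during the rotation, seemed to trim the barrier a little further. The ring's own methyl looked too remote to matter, which led the forecaster to call the ends about equal in energy, and the sulfonamide and bromoaryl groups were set aside as spectators with at most small dispersion contributions. On those grounds the forecaster committed to a figure for the barrier and a figure for the stretched axis.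

Barriers start from the starting form, in gas-phase electronic energy. The search along the path ended at a saddle point 13.8 kcal/mol above the start. The path began from one starting conformer. Set against the forecast, the guess for the barrier, 14.0 kcal/mol, proved 0.2 kcal/mol too high. The end lies at 0.2 kcal/mol against the start, which counts as level.

Next, the ring neighbours of N6. In the starting form C2 stands on the side of O3, and in the final form C4 does. The torsion angle O3-C7-N6-C2 is about 5° in the starting form, 62° at the top of the barrier and about 165° in the final form. The torsion O3-C7-N6-C4 reads -62° at the top of the barrier, against about -165° in the starting form and about -5° in the final form. At the top of the barrier both groups on N6 lean toward O3, one on each face of the carbonyl plane.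

Then the axis itself, the number my notes were waiting for. C7-N6 passes from 1.36 Å in the starting form to 1.43 Å at the top of the barrier and to 1.36 Å in the final form. The guess for the axis at the transition state, 1.45 Å, lay 0.02 Å too long. The angle sum at N6 reads about 330° at the top of the barrier, against 359° in the starting form and 359° in the final form.

Now look past the carbonyl, toward the benzofuran. C5-C7 turns as well on the way: the twist about C5-C7 (zero when flat) reads about 0° at the top of the barrier, against about 35° in the starting form and about 35° in the final form. In the starting form C7-C5 is 1.49 Å, at the top of the barrier 1.47 Å, in the final form 1.49 Å.

Last notes go in the margin. The potential was trained to match ωB97M-V/def2-TZVPD. The second concerns the search itself. Only one of the two paths over the top was followed.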